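On seeing `[H]/N=[C:2](\[O:9]N)[N:1](C)[CH3:3]`, the forecaster thought of a methyl group on its way from nitrogen to oxygen. The drawn structures say what has to happen. The methyl carbon C3 sits on the amino nitrogen N1, N1 is bonded to the central carbon C2, and C2 carries the oxygen O9. In the products, `C[N:1]=[C:2]=N` and `[CH3:3][O:9]N`, the methyl carbon is attached to the oxygen. C3-O9 forms, C3-N1 breaks and C2-O9 breaks. The four reacting atoms N1, C2, O9 and C3 make up a ring of four atoms at the transition state.

How costly would such a shift be? The forecaster reasoned that the transfer resembles a substitution at a saturated carbon. It reasoned that the small ring would deny the oxygen and the nitrogen the linear arrangement that a methyl transfer should want. That penalty was expected to make the climb costly. The forecaster thought that some relief would come from the central carbon as it turns into a cumulated system. In the forecaster's view the nitrogen should leave reasonably well, and the oxygen with its amino group should attack decently. Its number for the barrier was guessed from what it thought usual for four-centre group shifts.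

Where would the methyl carbon stand at the top? The forecaster pictured it roughly midway between nitrogen and oxygen with both partial bonds stretched. The bond to oxygen was expected to be the slightly shorter of the two, since the forecaster judged oxygen the smaller atom.

How far along would the transition state lie? The forecaster argued that a fragmentation into two molecules should cost some energy and that the transition state should therefore not come early. It reasoned that three bonds changing at once would keep the structure from looking like the products. A central transition state was what it expected.

Now the geometry from the calculation, beginning with the new bond to oxygen. The optimised saddle point has a C3-O9 distance of 1.95 Å at the transition state, and the path ends with a C3-O9 distance of 1.41 Å at the product end of the path. For this bond, the blind forecast of 2.02 Å for C3-O9 at the transition state is 0.07 Å longer than the calculated value and counts as a hit.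

The next question is the bond that the methyl group gives up. The path starts with a C3-N1 distance of 1.45 Å at the reactant end of the path, and at the top the structure shows a C3-N1 distance of 2.20 Å at the transition state. The forecast of 2.10 Å for C3-N1 is 0.10 Å shorter than the calculated value and counts as a hit.

The third bond links the central carbon to the oxygen. In the calculation it goes from a C2-O9 distance of 1.39 Å at the reactant end of the path to a C2-O9 distance of 1.50 Å at the transition state.

How much bonding do these distances stand for? A convention is needed here: by bond order is meant the Wiberg bond order in the IAO basis, by charge the IAO charge. The saddle point holds C3-O9 with a bond order of 0.41 at the transition state and C3-N1 with a bond order of 0.40. Set against the link to the central carbon, the bond order of C3-N1 at the transition state, 0.40, is smaller than that of C2-O9, 0.75. The neighbouring bond inside the ring appears as N1-C2 with a bond order of 1.44 at the transition state.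

What share of its way has each bond covered? C3-N1 has made 61% of its change in bond order, while C3-O9 has made 41% of its change in bond order. For the carbon-oxygen bond at the central carbon, C2-O9 has made 24% of its change in bond order. Over the whole set, the three forming and breaking bonds have made 42% of their change in bond order on average. On the position of the saddle point along the path, the blind forecast that the transition state would be central holds: the transition state is central.

What remains is the height of the climb. A word on the energies: unless something else is named, an energy here is an electronic energy at B3LYP-D3(BJ)/def2-SVP in the gas phase, and a barrier is counted from the minimum at the reactant end of the path. The two ends of the path are separated by an 18.7 kcal/mol reaction energy in electronic energy between the minima at the two ends of the path at B3LYP-D3(BJ)/def2-SVP in the gas phase. The methyl shift through the ring of four atoms faces an 88.0 kcal/mol barrier in electronic energy above the minimum at the reactant end of the path at B3LYP-D3(BJ)/def2-SVP in the gas phase. As to that height, the blind forecast of 58.0 kcal/mol for the barrier in electronic energy above the minimum at the reactant end of the path at B3LYP-D3(BJ)/def2-SVP in the gas phase lies 30.0 kcal/mol under the calculated value.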